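Start with the drawing, and ask which groups sit on or next to the reacting atoms: `Br/[CH:3]=[CH:8]/[CH:9]=[CH2:2].CC(=O)/[CH:5]=[CH:7]/Cl>>CC(=O)[C@@H:5]1[C@H:3](Br)[CH:8]=[CH:9][CH2:2][C@H:7]1Cl`. The step drawn here, read from left to right, is a Diels-Alder reaction. What is the diene? It is `[CH2:2]=[CH:9]/[CH:8]=[CH:3]/Br`, a butadiene chain running C3, C8, C9, C2. At one end, C3 carries a bromine and one hydrogen; at the other end, C2 is a bare methylene end with two hydrogens. The bromine stands trans to C9 across the double bond at C3. And the dienophile? It is `CC(=O)/[CH:5]=[CH:7]/Cl`, with one carbon-carbon double bond between C5 and C7. C5 carries the acetyl group, whose ketone carbonyl stands right next to the reacting atom, and C7 carries a chlorine. Each of these two alkene carbons holds one hydrogen as well, and the drawing has the acetyl group and the chlorine trans across that double bond.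

Which bonds change? Two new bonds form: C2-C7 joins the methylene end to the chlorine-bearing carbon, and C3-C5 joins the bromine-bearing carbon to the acetyl-bearing carbon. C9-C8 rises to a double bond, and C2-C9, C8-C3 and C7-C5 each drop to a single bond. What do you get? A six-membered carbon ring whose one double bond lies between C8 and C9; C3 now bears the bromine, C5 the acetyl group and C7 the chlorine, each of these three carbons drawn with a defined configuration. The transition state here is endo, with the acetyl carbonyl s-cis to the C5-C7 double bond, and at that saddle point the reacting atoms form a ring of six atoms.

Geometries from B3LYP-D3(BJ)/def2-SVP; on them electronic energies in the gas phase, barriers from the separated molecules. The barrier of this step: 9.4 kcal/mol at B3LYP-D3(BJ)/def2-SVP; 13.8 kcal/mol at B3LYP-D3(BJ)/def2-TZVP; the move, +4.4 kcal/mol. Over 3,831 steps of the class, computed alike, that change has a median of +4.1 kcal/mol; its middle eight tenths run from +3.3 kcal/mol to +5.1 kcal/mol: this step lies inside that span. What to allow for on a next step of this class computed alike: 1.0 kcal/mol around the barrier at B3LYP-D3(BJ)/def2-SVP with the class's median added, as in eight of ten or more of these steps. On this step itself 9.4 kcal/mol with the median added gives 13.5 kcal/mol, 0.3 kcal/mol from the 13.8 kcal/mol at B3LYP-D3(BJ)/def2-TZVP: within that allowance.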